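`COC1=[CH:1][C@@H:7]2[N:8]=[N:10][C@@:9]1(C(C)(C)C)[N:4]=[N:3]2`

The bridgehead C9 carries a tert-butyl group and is bonded to the ring carbon that bears the methoxy group. The other bridgehead, C7, carries a hydrogen and is bonded to C1. Two pairs of doubly bonded nitrogens join these bridgeheads: N8 and N10 on one side, and N3 and N4 as the bridge on the other, with N4 on C9 and N3 on C7. The reaction as drawn is `COC1=[CH:1][C@@H:7]2[N:8]=[N:10][C@@:9]1(C(C)(C)C)[N:4]=[N:3]2>>COc1[c:9](C(C)(C)C)[n:10][n:8][cH:7][cH:1]1.[N:3]#[N:4]`. The step drawn here, read from left to right, is a retro-Diels-Alder loss of dinitrogen from the bicyclic adduct of an azine and an alkyne. Two bonds break, C9-N4 and N3-C7, and the bridge leaves as dinitrogen.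

From the structures one would expect a strongly exothermic step, since a very stable diatomic leaves and the ring gains full conjugation. The forecaster reasoned that so exothermic a step should have an early transition state. The forecaster expected the bridge to leave with ease, since the carbon-nitrogen bonds beside a nitrogen-nitrogen double bond should be weak. The forecaster argued that the two breaking bonds were not equivalent. The forecaster reasoned that C9 would stabilise developing electron deficiency better than C7, and that C9-N4 would lengthen first. It expected a single continuous descent after one transition state.

Throughout, unless something else is named, an energy here is an electronic energy at B3LYP-D3(BJ)/def2-SVP in the gas phase and a barrier is counted from the minimum at the reactant end of the path. By bond order is meant the Wiberg bond order in the IAO basis.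

Where does the transition state lie? In the calculation, 13% of the stretch of the path in which the bonds change lies before the transition state. The bonds to watch there are C9-N4 and N3-C7. At 13% of the stretch of the path in which the bonds change, the electronic energy at B3LYP-D3(BJ)/def2-SVP in the gas phase is 1.1 kcal/mol above the minimum at the reactant end of the path, with C9-N4 at 1.69 Å (bond order 0.71), N3-C7 at 1.68 Å (0.72). The climb to this saddle point is worked out at two levels. The calculation arrives at a 2.1 kcal/mol barrier in electronic energy above the minimum at the reactant end of the path at ωB97M-V/def2-TZVP//B3LYP-D3(BJ)/def2-SVP in the gas phase, beside a 1.1 kcal/mol barrier in electronic energy above the minimum at the reactant end of the path at B3LYP-D3(BJ)/def2-SVP in the gas phase. The blind forecast of 12.0 kcal/mol for the barrier in electronic energy above the minimum at the reactant end of the path at B3LYP-D3(BJ)/def2-SVP in the gas phase turned out 10.9 kcal/mol too high. The blind forecast that the transition state would be early holds: the two breaking bonds have made 22% of their change in bond order at the transition state, on average: by that measure (under 40% early, over 60% late) it is early; where it lies on the way, in per cent of the stretch, is another measure.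

Do C9-N4 and N3-C7 change one after the other? At the transition state, N3-C7 and C9-N4 are about equally far along. Along the path, N3-C7 has made half of its change by 32% of the stretch of the path in which the bonds change, and C9-N4 has made half of its change by 33% of that stretch. The blind forecast that C9-N4 would change before N3-C7 along the path does not hold: along the path N3-C7 and C9-N4 change together.

How many stages does the path have? The forecast that the path would run in one stage holds: the path runs in one stage.

The next atoms to look at are the same pairs, C9 with N4 and C7 with N3. At 96% of the stretch of the path in which the bonds change, the electronic energy at B3LYP-D3(BJ)/def2-SVP in the gas phase is 43.6 kcal/mol below the minimum at the reactant end of the path, with C9-N4 at 2.39 Å (bond order 0.06), N3-C7 at 2.48 Å (0.05). The path goes on beyond the point at 96% of that stretch: the energy there is still 19.6 kcal/mol above the minimum at the product end of the path. The calculation gives a reaction energy of -63.2 kcal/mol in electronic energy between the minima at the two ends of the path at B3LYP-D3(BJ)/def2-SVP in the gas phase.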